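Shown `C[C:1](Br)=[CH2:4].CC(C)[C:8](=[O:3])[O:2][OH:5]>>C[C@:1]1(Br)[CH2:4][O:5]1.CC(C)[C:8]([OH:3])=[O:2]`, the forecaster thought of the double bond as a nucleophile and of O5 as its electrophilic target. It reasoned that O5 would be delivered to both carbons of that double bond.

The step drawn here, read from left to right, is an epoxidation of an alkene by a peracid (the Prilezhaev reaction). Partner A is `[CH2:4]=[C:1](C)Br`, which bears C1 and C4, and partner B is `CC(C)[C:8](=[O:3])[O:2][OH:5]`, which bears O2, O3, O5, H5 and C8. C1 bears the methyl group and the bromine, and C4 is a methylene end. O5 is the terminal oxygen of the peroxide, bonded to O2 and H5, and O3 is the carbonyl oxygen on C8. Three bonds form, C4-O5, C1-O5 and H5-O3, and two break, O5-H5 and O5-O2. The product `C[C@]1(Br)CO1` holds a three-membered ring, and `CC(C)C(=O)O` is what remains of partner B.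

How high should the climb be? The forecaster reasoned that an electron-withdrawing bromine would slow the attack. That bromine should raise the barrier above that of a simple alkyl alkene, and the methyl group should offset this in part. The forecaster concluded that the barrier would stand somewhat above the values of electron-rich alkenes.

How close should O5 come to each carbon? The forecaster argued that the methyl group and the bromine should stabilise positive charge developing on C1. It expected O5 to bond more tightly to C4 and to stay farther from C1.

What should the proton do? The forecaster assumed that proton transfer would lag behind oxygen transfer. H5 should stay mostly on O5, with H5-O3 still a fairly long contact.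

What should the transition state look like? The forecaster pictured partial but real progress along several coordinates at once. It reasoned that an electron-poor alkene would push the saddle point somewhat further along the path. The forecaster concluded that the transition state would be central.

What does the climb cost? What follows is electronic energy at ωB97X-D/def2-SVP on geometries from B3LYP-D3(BJ)/def2-SVP in the gas phase, with each barrier counted from the complex of the two partners, wherever nothing else is named. For distortion and interaction, the 2.8 kcal/mol of electronic energy to distort partner A, the 28.3 kcal/mol of electronic energy to distort partner B and the electronic interaction energy of -16.4 kcal/mol between them add up to the barrier of 14.7 kcal/mol in electronic energy above the separated molecules at B3LYP-D3(BJ)/def2-SVP in the gas phase. The step as a whole carries a reaction energy that comes to -59.1 kcal/mol in electronic energy between the minima at the two ends of the path at ωB97X-D/def2-SVP//B3LYP-D3(BJ)/def2-SVP in the gas phase. For the saddle point the calculation gives a barrier of 31.4 kcal/mol in electronic energy above the complex of the two partners at ωB97X-D/def2-SVP//B3LYP-D3(BJ)/def2-SVP in the gas phase. The blind forecast of 21.0 kcal/mol for the barrier in electronic energy above the complex of the two partners at ωB97X-D/def2-SVP//B3LYP-D3(BJ)/def2-SVP in the gas phase proved 10.4 kcal/mol too low.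

How close has O5 come to the two carbons? The optimised structure has a C1-O5 distance of 2.27 Å at the transition state. The forecast of 2.30 Å for C1-O5 proved 0.03 Å too long, which counts as a hit. For the other carbon, C1-O5 at the transition state, 2.27 Å, is longer than C4-O5, 1.88 Å.

And the proton? The contact from H5 to O3 comes to an H5-O3 distance of 1.62 Å at the transition state. The forecast of 1.55 Å for H5-O3 proved 0.07 Å too short, which counts as a hit. The bond that H5 leaves shows an O5-H5 distance of 0.99 Å at the reactant end of the path and an O5-H5 distance of 1.02 Å at the transition state.

What of the peroxide link? In the calculation it shows an O5-O2 distance of 1.43 Å at the reactant end of the path and an O5-O2 distance of 1.87 Å at the transition state.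

How far has the whole change come at the saddle point? By bond order is meant the Wiberg bond order in the IAO basis, by charge the IAO charge, at B3LYP-D3(BJ)/def2-SVP. On the carbon side, C4-O5 stands at 47% of its change in bond order at the transition state, and C1-O5 stands at 22% of its change in bond order. For the peroxide link, O5-O2 stands at 51% of its change in bond order. For the proton, H5-O3 stands at 13% of its change in bond order, and O5-H5 stands at 11% of its change in bond order. The path runs in one stage. On average the several forming and breaking bonds stand at 29% of their change in bond order at the transition state. The blind forecast that the transition state would be central does not hold: the transition state is early.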